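How high is the barrier for `Fc1ccc([C@@H:7]2[CH2:4][CH:2]=[N:5]2)cc1>>Fc1ccc(/[CH:7]=[N:5]/[CH:2]=[CH2:4])cc1`, and how much does that number depend on the level of theory?

Let us begin with the bonds. C4-C7 breaks, C4-C2 rises to a double bond, N5-C7 rises to a double bond, and C2-N5 drops to a single bond. Now read the left side slowly. C7 carries the fluorinated benzene ring and one hydrogen, and it is joined to C4 and N5. C4 is a methylene group between C7 and C2, and C2 is tied to N5 by a double bond. Those four atoms make a four-membered ring. On the right side that ring is gone: the same atoms stand in an open chain, C7, N5, C2, C4, with N5 between C7 and C2 and C4 as a methylene end. The benzene ring stays on C7 on both sides. The step drawn here, read from left to right, is a four-electron ring opening of a 1-azetine.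

Now to your question about levels. The saddle point and the minima on both sides were optimised at B3LYP-D3(BJ)/def2-SVP, in gas phase, and each other level is a single point on those geometries. The other levels are B3LYP/6-31G(d), B3LYP-D3(BJ)/6-31G(d) and B3LYP-D3(BJ)/def2-TZVP, taken in that order: the names of the first two differ in the dispersion term alone, those of the last two in the basis set alone. Two questions are open. What does each of these levels do to the barrier? And how high is the barrier itself at each one?

What follows is electronic energy at B3LYP-D3(BJ)/def2-SVP in the gas phase wherever nothing else is named, with each barrier counted from the reactant at its lowest located minimum. Take the three changes in turn, with the geometries left as they are. Going from B3LYP-D3(BJ)/def2-SVP to B3LYP/6-31G(d)//B3LYP-D3(BJ)/def2-SVP, in electronic energy in the gas phase, moves the barrier, counted from the reactant at its lowest located minimum, by 0.2 kcal/mol, which counts as about the same. Second in the row, going from B3LYP-D3(BJ)/def2-SVP to B3LYP-D3(BJ)/6-31G(d)//B3LYP-D3(BJ)/def2-SVP, in electronic energy in the gas phase, moves the barrier, counted from the reactant at its lowest located minimum, by 0.5 kcal/mol, which counts as about the same. Third in the row, going from B3LYP-D3(BJ)/def2-SVP to B3LYP-D3(BJ)/def2-TZVP//B3LYP-D3(BJ)/def2-SVP, in electronic energy in the gas phase, lowers the barrier, counted from the reactant at its lowest located minimum, by 1.5 kcal/mol.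

Now the barriers themselves, in the same order, with the starting level at the head. On its way from the ring to the chain, the molecule has to cross a 25.5 kcal/mol barrier in electronic energy above the reactant at its lowest located minimum at B3LYP-D3(BJ)/def2-SVP in the gas phase. Next comes a 25.8 kcal/mol barrier in electronic energy above the reactant at its lowest located minimum at B3LYP/6-31G(d)//B3LYP-D3(BJ)/def2-SVP in the gas phase. After that stands a 26.0 kcal/mol barrier in electronic energy above the reactant at its lowest located minimum at B3LYP-D3(BJ)/6-31G(d)//B3LYP-D3(BJ)/def2-SVP in the gas phase. The row closes with a 24.0 kcal/mol barrier in electronic energy above the reactant at its lowest located minimum at B3LYP-D3(BJ)/def2-TZVP//B3LYP-D3(BJ)/def2-SVP in the gas phase.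

There remain the two ends of the step, the ring on one side and the chain on the other, and the order stays as it was. Between them the calculation finds a reaction energy of -16.2 kcal/mol in electronic energy between the separate, relaxed molecules of the two sides at B3LYP-D3(BJ)/def2-SVP in the gas phase. Next comes a reaction energy of -15.9 kcal/mol in electronic energy between the separate, relaxed molecules of the two sides at B3LYP/6-31G(d)//B3LYP-D3(BJ)/def2-SVP in the gas phase. After that stands a reaction energy of -14.7 kcal/mol in electronic energy between the separate, relaxed molecules of the two sides at B3LYP-D3(BJ)/6-31G(d)//B3LYP-D3(BJ)/def2-SVP in the gas phase. The row closes with a reaction energy of -17.4 kcal/mol in electronic energy between the separate, relaxed molecules of the two sides at B3LYP-D3(BJ)/def2-TZVP//B3LYP-D3(BJ)/def2-SVP in the gas phase. Outside that comparison, ωB97M-V/def2-TZVP, which benchmarks usually find more accurate, gives this step a barrier of 29.4 kcal/mol and a reaction energy of -9.6 kcal/mol on the same geometries.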